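Take the step as drawn for the fluoro member, `CC[N+:2](=[CH2:8])[O-:9].FC[C:7]#[CH:4]>>CC[N:2]1[CH2:8][CH:4]=[C:7](CF)[O:9]1`. C8 is a methylene end on N2, O9 sits on the same nitrogen, and N2 also holds an ethyl group. C4 is the terminal alkyne carbon with its hydrogen, and C7 carries the one group that varies. C8-C4 forms and O9-C7 forms, and the product holds a ring of five atoms.

What exactly is changed? The difluoromethyl member takes `[CH:4]#[C:7]CC(F)F` as its alkyne. On C7 the fluoro member has a fluoromethyl group, while the difluoromethyl member has a methylene there that carries the difluoromethyl group. No fluorine stands on a reacting atom.

What should such a change do to the barrier? The forecaster reasoned that both groups would act through the sigma framework alone. It mistakenly expected the difluoromethyl group to pull density out of the alkyne more strongly (in fact the fluoromethyl group, with its fluorine nearer the triple bond, pulls harder), and it argued that this supposed extra pull should ease the attack of the nitrone slightly. The forecaster judged that the distance from the triple bond would keep the gap slight. It concluded that the two barriers would be effectively the same, with the difluoromethyl barrier marginally lower.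

Here the level is ωB97M-V/def2-TZVP//B3LYP-D3(BJ)/def2-SVP in the gas phase, energies are told in electronic energy and a barrier is measured from the separated molecules, save where something else is named. On the ordering of the pair, the blind forecast that the two barriers would come out about the same does not hold: the barrier in electronic energy above the separated molecules at ωB97M-V/def2-TZVP//B3LYP-D3(BJ)/def2-SVP in the gas phase for the difluoromethyl member, 11.1 kcal/mol, is higher than that for the fluoro member, 10.0 kcal/mol. As for the size of the gap, the blind forecast of 0.5 kcal/mol for the gap between the two barriers in electronic energy above the separated molecules at ωB97M-V/def2-TZVP//B3LYP-D3(BJ)/def2-SVP in the gas phase came out 0.6 kcal/mol too small. Stated from one member to the other, the barrier in electronic energy above the separated molecules at ωB97M-V/def2-TZVP//B3LYP-D3(BJ)/def2-SVP in the gas phase of the difluoromethyl member lies 1.1 kcal/mol above that of the fluoro member.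

Does that gap show at the transition state? O9-C7 closes on C7, the carbon that bears the changed group, and C8-C4 closes on the other alkyne carbon. Both have to be inspected. The bond orders are of Wiberg's kind, in the IAO basis, at B3LYP-D3(BJ)/def2-SVP. For these two bonds and the balance between them, the two members are about the same in the C8-C4 distance, the O9-C7 distance, the mean share of their change in bond order that the two forming bonds have made and the synchronicity, all at the transition state.

Where on the path does the saddle point stand? The transition state is early in both members.

And where does the step end? The reaction energy in electronic energy between the separate, relaxed molecules of the two sides at ωB97M-V/def2-TZVP//B3LYP-D3(BJ)/def2-SVP in the gas phase for the fluoro member, -52.9 kcal/mol, and that for the difluoromethyl member, -53.3 kcal/mol, are about the same.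

One check remains: how much hangs on the method? The barrier in electronic energy above the separated molecules at B3LYP-D3(BJ)/def2-SVP in the gas phase for the fluoro member, 5.3 kcal/mol, and that for the difluoromethyl member, 6.2 kcal/mol, are about the same.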